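Take this step with me, and read it from the structures before anything else: `Cc1ccc(S(=O)(=O)N=[S@@](C)(=O)Cc2s[c:4]([Cl:6])nc2C)cc1.C[S-:9]>>Cc1ccc(S(=O)(=O)N=[S@@](C)(=O)Cc2s[c:4]([S:9]C)nc2C)cc1.[Cl-:6]`. The forecaster thought that the ring nitrogen next to C4 could take up the negative charge as S9 attacks, with the ring sulfur giving some further help. The step is an attack by an anionic nucleophile at an aromatic carbon that carries a halogen. How strongly should the ring be activated? The forecaster judged that the remote sulfonimidoyl substituent would activate it moderately, and that this would fall short of what a nitro group could do.

What should you picture at the transition state? The forecaster reasoned that a soft, stabilised thiolate and a good leaving group would give one nearly concerted transition state, or at most a very shallow adduct. The forecaster expected a fairly central structure, since the thiazole should be only modestly electron-poor. C4-Cl6 should be clearly stretched, and C4-S9 should stand well beyond a normal aryl sulfide bond. The forecaster guessed one length for each of these two bonds.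

How high should the barrier be? The forecaster reasoned that the anion would be strongly held in the gas phase by contacts with the acidic methylene and methyl hydrogens beside the sulfonimidoyl group. Moving to the ring carbon should give up part of that binding and raise the barrier, while charge spread onto the ring and nitrogen should recover part of the cost. The forecaster reasoned from these two effects to one figure for the barrier.

Now open the calculation. A neural network potential named OrbMol v2 supplied both geometries and energies. Values are gas-phase electronic energy, counted from the complex of the two partners. So what does the step demand of you? It comes with a barrier of 19.6 kcal/mol. The blind guess of 16.0 kcal/mol for the barrier came out 3.6 kcal/mol too low. And the step as a whole? It carries a -22.7 kcal/mol reaction energy, between the minima at either end, with the products together as one complex. The start is one located arrangement of the partners, in one conformer, which need not be the lowest.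

Turn now to the geometry. Take C4-Cl6, the bond that breaks. Compare a C4-Cl6 distance of 1.73 Å at the path's reactant end with C4-Cl6 measuring 1.74 Å in the transition state. The forecast of 2.10 Å for C4-Cl6 came out 0.36 Å too long. Bond orders (Wiberg) and charges come from GFN2-xTB. The same picture of this bond shows a bond order of 0.96 for C4-Cl6 in the transition state.

And C4-S9, the bond that forms? The saddle point has a bond order of 0.28 for C4-S9. A C4-S9 distance of 1.74 Å in the path's last minimum stands beside C4-S9 at 2.66 Å in the transition state. The forecast of 2.25 Å for C4-S9 ended up 0.41 Å too short. The potential approximates ωB97M-V with def2-TZVPD. The energy of the saddle point was lowered by three tenths of a kcal/mol, to agree with DFT on related steps.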